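Right, the ring. I want the one that the reacting atoms form at the saddle point of `C=C/[CH:9]=[N+:8](/C)[O-:2].C/[CH:3]=[CH:1]/C>>C=C[C@H:9]1[N:8](C)[O:2][C@H:1](C)[C@H:3]1C`. It has five atoms: C9, N8, O2, C1 and C3.

As drawn, from left to right, this step is a 1,3-dipolar cycloaddition of a nitrone to an alkene.

I read the left side. C9 carries a vinyl group and is double-bonded to N8. N8 carries a methyl group and the oxygen O2. N8 has the formal positive charge, O2 the negative one. In the second molecule, C3 and C1 are joined by a double bond, and each bears a methyl group.

Now the right side. C9 is bonded to C3, and O2 is bonded to C1. So two bonds form: C9-C3 and O2-C1. C9-N8 drops to a single bond. C3-C1 drops to a single bond. The formal charges are gone. The vinyl group stays as drawn.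

The saddle point and the minima on both sides were optimised at B3LYP-D3(BJ)/def2-SVP in gas phase. Every other level is a single point on those geometries. Two questions are open. How high is the barrier at the geometry's own level? How far from that value does it stand at each other level?

Energies are given in electronic energy at B3LYP-D3(BJ)/def2-SVP in the gas phase and a barrier is counted from the separated molecules, unless something else is named. I begin with the saddle point, and the calculation gives a 14.9 kcal/mol barrier at B3LYP-D3(BJ)/def2-SVP in the gas phase, in electronic energy, above the separated molecules. For the whole step I note a -24.1 kcal/mol reaction energy at B3LYP-D3(BJ)/def2-SVP in the gas phase, in electronic energy, between the separate, relaxed molecules of the two sides.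

Next I change only the basis set. What does that do to the barrier? I get a 14.7 kcal/mol barrier at B3LYP-D3(BJ)/6-31G(d)//B3LYP-D3(BJ)/def2-SVP in the gas phase, in electronic energy, above the separated molecules. The whole step comes to a -25.5 kcal/mol reaction energy at B3LYP-D3(BJ)/6-31G(d)//B3LYP-D3(BJ)/def2-SVP in the gas phase, in electronic energy, between the separate, relaxed molecules of the two sides. I write down the shift: from B3LYP-D3(BJ)/def2-SVP to B3LYP-D3(BJ)/6-31G(d)//B3LYP-D3(BJ)/def2-SVP the barrier, counted from the separated molecules, moves by 0.2 kcal/mol: the two values count as about the same; both barriers are in electronic energy in the gas phase.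

Now I keep that basis set and change the functional. The saddle point stands at a 15.4 kcal/mol barrier at M06-2X/6-31G(d)//B3LYP-D3(BJ)/def2-SVP in the gas phase, in electronic energy, above the separated molecules. I pair it with a -35.5 kcal/mol reaction energy at M06-2X/6-31G(d)//B3LYP-D3(BJ)/def2-SVP in the gas phase, in electronic energy, between the separate, relaxed molecules of the two sides. Again the shift: from B3LYP-D3(BJ)/def2-SVP to M06-2X/6-31G(d)//B3LYP-D3(BJ)/def2-SVP the barrier, counted from the separated molecules, moves by 0.5 kcal/mol: the two values count as about the same; both barriers are in electronic energy in the gas phase.

One level remains, and it changes functional and basis set at once. Where does the barrier stand there? The answer is an 18.9 kcal/mol barrier at PBE0-D3(BJ)/def2-TZVP//B3LYP-D3(BJ)/def2-SVP in the gas phase, in electronic energy, above the separated molecules. Beside it I put a -26.7 kcal/mol reaction energy at PBE0-D3(BJ)/def2-TZVP//B3LYP-D3(BJ)/def2-SVP in the gas phase, in electronic energy, between the separate, relaxed molecules of the two sides. I close the list with the shift: from B3LYP-D3(BJ)/def2-SVP to PBE0-D3(BJ)/def2-TZVP//B3LYP-D3(BJ)/def2-SVP the barrier, counted from the separated molecules, rises by 4.0 kcal/mol; both barriers are in electronic energy in the gas phase.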